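`[O:3]=[C:5]([C:4]([N:1]([CH3:6])[CH2:2]c1ccccc1)=[O:7])Nc1cc2c(cc1)C(=O)OC2`

I start with C4-N1, the bond that turns. `[O:3]=[C:5]([C:4]([N:1]([CH3:6])[CH2:2]c1ccccc1)=[O:7])Nc1cc2c(cc1)C(=O)OC2`

No bond forms or breaks: this is a turn about the carbon-nitrogen bond of a tertiary amide. N1 carries the methyl carbon C6 and the benzyl carbon C2. C4 holds O7 and is bonded to C5, which holds O3. A nitrogen on C5 leads out to the aryl ring with its lactone. A neural network potential named OrbMol v2 provided both energies and geometries.

The forecaster began with the nitrogen lone pair, which fed into the C4-O7 carbonyl, and reasoned that turning the bond cut that overlap, leaving N1 pyramidal and the axis longer. The carbonyl at C5 pulled on electrons, which seemed to make C4 hungrier for the lone pair and the bond stiffer. Crowding pulled the other way: the group on N1 opposite O7 pressed against C5 and O3, the two carbonyls twisted apart, and that strain lifted the starting form and eased at the saddle point. The forecaster judged that these effects largely cancelled, leaving a barrier a little below that of a plain tertiary amide. With the benzyl group beside C5 in the final form, the two ends looked about equal, or the final form a touch higher. The distant aryl amide with its lactone counted only as a mild pull on C5, and the forecaster settled on a middling barrier.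

Now I turn to the calculation. Energies are gas-phase electronic energy, measured from the starting minimum, except where stated. The computation shows a climb of 22.4 kcal/mol in electronic energy to the saddle point and 21.8 kcal/mol as the free energy of activation at 298 K (Grimme's treatment of low modes). The path began from one initial conformer. I hold the forecast against it. The forecast of 15.5 kcal/mol for the barrier in electronic energy was 6.9 kcal/mol too low. How do the two ends compare? End minus start comes to 0.6 kcal/mol in electronic energy, and the two count as level. The free energy of the step at 298 K comes to -0.1 kcal/mol. Which way do the groups on N1 go? In the starting form C2 stands on the side of O7, and in the final form C6 does. The dihedral angle O7-C4-N1-C6 moves from about 170° through 68° at the top of the barrier to about 0°. At the top of the barrier the torsion O7-C4-N1-C2 comes to -65°; it is about -5° in the starting form and about -165° in the final form. At the top of the barrier C2 and C6 straddle the carbonyl plane and lean toward O7. What does the turning bond do? In the starting form C4-N1 is 1.34 Å, at the top of the barrier 1.41 Å, in the final form 1.34 Å. The guess of 1.44 Å for the axis at the saddle point was 0.03 Å too long. What happens at N1? At the top of the barrier the sum of the three bond angles at N1 comes to about 340°; it is 360° in the starting form and 358° in the final form. Does the carbonyl at C4 answer? C4-O7 stands at 1.20 Å at the top of the barrier, against 1.23 Å in the starting form and 1.23 Å in the final form. And the link to C5? In the starting form C4-C5 is 1.55 Å, at the top of the barrier 1.55 Å, in the final form 1.56 Å. The twist about C4-C5 (zero when flat) reads about 0° at the top of the barrier, against about 15° in the starting form and about 10° in the final form. I note where the energies come from. The potential imitates ωB97M-V with def2-TZVPD. One path is what I have here. Only one of the two ways over the top was followed.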